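Bonds that change in `C[C@:1]1(C(F)F)[CH2:4][C:3](=O)[O:9]1>>C[C:1](C(F)F)=[O:9].O=[C:3]=[CH2:4]`: C4-C1 breaks, O9-C3 breaks, C4-C3 rises to a double bond, and C1-O9 rises to a double bond. Nothing new gets made between atoms that were apart, so this is a ring coming apart.

Now the reactant, atom by atom, from `C[C@:1]1(C(F)F)[CH2:4][C:3](=O)[O:9]1`. It is a four-membered lactone, and the ring holds C1, C4, C3 and O9. C1 is a quaternary stereocentre: it carries a methyl group, a difluoromethyl group, O9 and C4. C4 is a plain methylene with two hydrogens, bonded to C1 and C3. C3 is the carbonyl carbon of the ester link, bonded to C4 and O9 and double-bonded to an oxygen that carries no label. O9 is the ring oxygen, bonded to C1 and C3. Note for later: C4-C1 and O9-C3 are opposite sides of the ring and both break; C4-C3 and C1-O9 are the other two sides, and each rises to a double bond.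

Follow the atoms into the products. C1 and O9 leave as `C[C:1](C(F)F)=[O:9]`: O9 is now a carbonyl oxygen on C1, the methyl and difluoromethyl groups are still attached, and with three neighbours C1 is a stereocentre no more. C3 and C4 leave as `O=[C:3]=[CH2:4]`, a ketene: C4 is the methylene end, and C3 is the middle carbon, with double bonds to C4 and to the oxygen it had all along. So one neutral molecule gives two neutral molecules, and the four-membered ring is gone from both. Every fluorine and hydrogen stays where it was drawn. The question left for the calculation is how high the barrier of this step stands.

Energies are electronic, at B3LYP-D3(BJ)/def2-SVP; the barrier is counted from the minimum at the reactant end of the path; each number in a solvent rests on single points at the gas-phase geometries and is set against the gas phase; 0.5 kcal/mol or less counts as about the same. In the calculation, the step has a barrier of 53.7 kcal/mol in the gas phase. The conductor-like model raises the barrier by 2.2 kcal/mol in acetonitrile and raises it by 1.2 kcal/mol in toluene. SMD raises the barrier by 2.6 kcal/mol in acetonitrile and raises it by 1.3 kcal/mol in toluene. The conductor-like model and SMD lie within 0.5 kcal/mol of each other in the barrier, for each solvent. Charges are IAO charges. The labelled atoms are C1, the carbon with the methyl and difluoromethyl groups, C4, the methylene carbon, C3, the carbonyl carbon, and O9, the ring oxygen; C4-C1 and O9-C3 break, and C4-C3 and C1-O9 each rise to a double bond. The labelled atoms bear 0.25 e more charge, whatever its sign, at the transition state than at the reactant end of the path. Of every 100 steps computed alike whose labelled atoms bear over 0.10 e more charge, signs aside, at the transition state, acetonitrile in the conductor-like model lowers the barrier in 73, leaves it about the same in 20 and raises it in 7: this step is one of the 7 with the higher barrier; in SMD acetonitrile raises this step's barrier.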